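In `COC[C@H:8]([C:1]#[CH:2])[O:7][S:9]C>>COC[CH:8]=[C:1]=[CH:2][S@:9](C)=[O:7]` one new bond has to be made, C2-S9, and one has to be broken, C8-O7. The step drawn here, read from left to right, is a [2,3]-sigmatropic rearrangement of a propargylic sulfenate to an allenyl sulfoxide.

On the left, C8 carries the methoxymethyl group, the alkyne unit of C1 and C2, and the oxygen O7; O7 is joined to S9, and S9 carries a methyl group. On the right, S9 is bonded to the terminal carbon C2, and O7 is bonded to S9 alone. C1-C8 rises to a double bond, and O7-S9 gains double-bond character. C2-C1 is drawn triple on the left and double on the right, so C8, C1 and C2 make up the allene. At the saddle point the reacting atoms form a ring of five atoms.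

That saddle point and the minima on both sides were optimised at B3LYP-D3(BJ)/def2-SVP in the gas phase, and each other level in this discussion is a single point on those geometries. How high is the barrier at the level of the optimisation? What does a single point at another level do to that number, and in which direction? What separates the two ends of the step in energy? Unless something else is named, an energy here is an electronic energy at B3LYP-D3(BJ)/def2-SVP in the gas phase and a barrier is counted from the reactant at its lowest located minimum.

The discussion concerns this one saddle point and the levels named for it, and the shifts come ahead of the barriers themselves. In the calculation, staying with the basis set of the optimisation, going from B3LYP-D3(BJ)/def2-SVP to B3LYP/def2-SVP//B3LYP-D3(BJ)/def2-SVP, in electronic energy in the gas phase, raises the barrier, counted from the reactant at its lowest located minimum, by 2.7 kcal/mol. With a second functional on that basis set, going from B3LYP-D3(BJ)/def2-SVP to PBE0-D3(BJ)/def2-SVP//B3LYP-D3(BJ)/def2-SVP, in electronic energy in the gas phase, moves the barrier, counted from the reactant at its lowest located minimum, by 0.9 kcal/mol: the two values count as about the same. With functional and basis set both exchanged, going from B3LYP-D3(BJ)/def2-SVP to ωB97X-D/6-311+G(d,p)//B3LYP-D3(BJ)/def2-SVP, in electronic energy in the gas phase, raises the barrier, counted from the reactant at its lowest located minimum, by 3.9 kcal/mol.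

What, then, are the barriers themselves? For the saddle point as optimised, the calculation gives a barrier of 19.3 kcal/mol at B3LYP-D3(BJ)/def2-SVP in the gas phase, in electronic energy, above the reactant at its lowest located minimum. The first single point yields a barrier of 22.0 kcal/mol at B3LYP/def2-SVP//B3LYP-D3(BJ)/def2-SVP in the gas phase, in electronic energy, above the reactant at its lowest located minimum. Next comes a barrier of 18.4 kcal/mol at PBE0-D3(BJ)/def2-SVP//B3LYP-D3(BJ)/def2-SVP in the gas phase, in electronic energy, above the reactant at its lowest located minimum. The third of the shifted levels has a barrier of 23.2 kcal/mol at ωB97X-D/6-311+G(d,p)//B3LYP-D3(BJ)/def2-SVP in the gas phase, in electronic energy, above the reactant at its lowest located minimum. One further single point stands beside these with a barrier of 20.4 kcal/mol at B3LYP/6-31G(d)//B3LYP-D3(BJ)/def2-SVP in the gas phase, in electronic energy, above the reactant at its lowest located minimum.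

Now the two ends of the path, the sulfenate and the sulfoxide. For this pair of minima the calculation arrives at a reaction energy of 3.3 kcal/mol at B3LYP-D3(BJ)/def2-SVP in the gas phase, in electronic energy, between the reactant and the product, each at its lowest located minimum. The single points in the order used for the barriers begin with a reaction energy of 4.9 kcal/mol at B3LYP/def2-SVP//B3LYP-D3(BJ)/def2-SVP in the gas phase, in electronic energy, between the reactant and the product, each at its lowest located minimum. Next comes a reaction energy of 1.7 kcal/mol at PBE0-D3(BJ)/def2-SVP//B3LYP-D3(BJ)/def2-SVP in the gas phase, in electronic energy, between the reactant and the product, each at its lowest located minimum. The third entry is a reaction energy of 3.2 kcal/mol at ωB97X-D/6-311+G(d,p)//B3LYP-D3(BJ)/def2-SVP in the gas phase, in electronic energy, between the reactant and the product, each at its lowest located minimum. The further single point closes the series with a reaction energy of 1.5 kcal/mol at B3LYP/6-31G(d)//B3LYP-D3(BJ)/def2-SVP in the gas phase, in electronic energy, between the reactant and the product, each at its lowest located minimum. Outside that comparison, for steps of this kind the more reliable ωB97M-V/def2-TZVP puts the reaction energy about 7 kcal/mol lower than ωB97X-D/6-311+G(d,p) does, which would make it about -4 kcal/mol for this step. In electronic energy the step is therefore downhill, not uphill.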